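The forecaster thought of one chain with a diene at one end and an alkene at the other. We write that chain, and what it becomes, on the board: `O=C(C(F)(F)F)[C:3](COC/[CH:1]=[CH:6]/[CH:5]=[CH2:9])=[CH2:4]>>O=C(C(F)(F)F)[C@@:3]12COC[C@@H:1]1[CH:6]=[CH:5][CH2:9][CH2:4]2`.

Let us read it slowly, from the diene end. The diene runs C1, C6, C5, C9, with C9 as a methylene end. C1 also carries the tether, which passes through a methylene carbon, the ether oxygen and a second methylene carbon to reach C3. C3 bears the trifluoroacetyl group and a double bond to the methylene carbon C4.

As drawn, from left to right, this step is an intramolecular Diels-Alder reaction.

Two bonds form, C9-C4 and C1-C3. C5-C6 rises to a double bond, while C9-C5, C6-C1 and C4-C3 each drop to a single bond. The product has a five-membered ring holding the oxygen, fused to a six-membered ring with one double bond. On the path we are looking at, the ring fusion is cis at the saddle point, and the carbonyl group on C3 is s-cis, its oxygen on the same side of its bond to C3 as the double bond C4-C3.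

Now let us follow the forecaster, who had only these drawings to go on. The forecaster reasoned that the trifluoroacetyl group on C3 would lower the barrier. It reasoned that the s-cis arrangement would keep that group conjugated with the alkene, and that this should help as well. The next question was how the two new bonds would share the work. The forecaster reasoned that C1-C3 would link two substituted centres, so that bond should develop slowly and stay long at the saddle point. C9-C4 should be the shorter bond, since it would join two unsubstituted methylene ends. The forecaster thought the tether would pull C1 toward C3 without overturning that difference. The saddle point as a whole should lie roughly midway between reactant and product.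

With that on the board, we turn to the calculation. Energies are given in electronic energy at ωB97M-V/def2-TZVP//B3LYP-D3(BJ)/def2-SVP in the gas phase, unless something else is named, and a barrier is counted from the reactant at its lowest located minimum. We begin with the two ends of the path, and the step as a whole carries a reaction energy of -37.4 kcal/mol in electronic energy between the separate, relaxed molecules of the two sides at ωB97M-V/def2-TZVP//B3LYP-D3(BJ)/def2-SVP in the gas phase. How high is the climb between them? On the geometries optimised at B3LYP-D3(BJ)/def2-SVP, the saddle point's and those of the minima on both sides, the barrier in electronic energy above the reactant at its lowest located minimum in the gas phase comes to 16.6 kcal/mol at B3LYP-D3(BJ)/def2-SVP, 15.0 kcal/mol at PBE0-D3(BJ)/def2-SVP, 23.1 kcal/mol at ωB97X-D/6-311+G(d,p), 20.5 kcal/mol at ωB97X-D/def2-SVP and 23.0 kcal/mol at ωB97M-V/def2-TZVP. The blind forecast of 17.0 kcal/mol for the barrier in electronic energy above the reactant at its lowest located minimum at ωB97M-V/def2-TZVP//B3LYP-D3(BJ)/def2-SVP in the gas phase lies 6.0 kcal/mol under the calculated value.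

Let us go to the geometry of the saddle point, taking the bonds one at a time. The optimised structure has a C9-C4 distance of 2.11 Å at the transition state. The forecast of 2.15 Å for C9-C4 is 0.04 Å longer than the calculated value and counts as a hit. On the tether side, the same structure has a C1-C3 distance of 2.48 Å. The forecast of 2.45 Å for C1-C3 is 0.03 Å shorter than the calculated value and counts as a hit. For scale, we can write beside these the finished bonds, with a C9-C4 distance of 1.53 Å at the product end of the path and a C1-C3 distance of 1.57 Å.

Distances are one way of looking at this, and bond orders are another. By bond order is meant the Wiberg bond order in the IAO basis, by charge the IAO charge, at B3LYP-D3(BJ)/def2-SVP. At the saddle point we read a bond order of 0.43 for C9-C4 at the transition state and a bond order of 0.20 for C1-C3. Along the diene backbone there is a bond order of 1.34 for C5-C6, a bond order of 1.47 for C9-C5 and a bond order of 1.57 for C6-C1. The alkene of the other partner shows a bond order of 1.43 for C4-C3.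

What does the path look like as a whole? The path has a single stage. Which of the new bonds moves sooner along it? Along the path C9-C4 changes before C1-C3. How far have they come at the top? C9-C4 stands at 42% of its change in bond order at the transition state, and C1-C3 stands at 21% of its change in bond order. The two forming bonds have made 31% of their change in bond order on average, and the saddle point has a synchronicity of 0.65 at the transition state.

That leaves the place of the saddle point along the path. The blind forecast that the transition state would be central does not hold: this is an early transition state.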